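`C[C:9]1(C)[C:1](=O)[O:8][C@@H:7]1C(F)(F)F`

Bonds C9-C7 and O8-C1 are the ones to look for in `C[C:9]1(C)[C:1](=O)[O:8][C@@H:7]1C(F)(F)F>>C[C:9](C)=[C:1]=O.FC(F)(F)[CH:7]=[O:8]`. Both break, and the drawing has no bond between two atoms that were unbonded on the left.

As drawn, from left to right, this step is a [2+2] cycloreversion of a beta-lactone to a ketene and a carbonyl compound.

What is the molecule on the left? It is `C[C:9]1(C)[C:1](=O)[O:8][C@@H:7]1C(F)(F)F`, a beta-lactone: a four-membered ring with one oxygen among its ring atoms. Going round it, C1 is bonded to O8, O8 to C7, C7 to C9, and C9 back to C1.

What stands on those ring atoms? C1 carries the exocyclic carbonyl oxygen. C9 carries two methyl groups. C7 carries the trifluoromethyl group and one hydrogen, and it is a stereocentre as drawn. O8 has its two ring bonds and nothing else.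

What stands on the right? There are two separate molecules. The ketene is `C[C:9](C)=[C:1]=O`, dimethylketene. It holds C9 and C1, and C9-C1 rises to a double bond. The carbonyl compound is `[O:8]=[CH:7]C(F)(F)F`, trifluoroacetaldehyde. It holds C7 and O8, and C7-O8 rises to a double bond. C7 is a stereocentre no longer.

By reaction energy is meant the difference between the separate, relaxed molecules of the two sides; the two levels differ in how the energy is computed, not in the structures: the geometries are those of B3LYP-D3(BJ)/def2-SVP; the energies are electronic, in the gas phase.

From M06-2X/def2-TZVP to ωB97M-V/def2-TZVP this step's reaction energy goes from 40.5 kcal/mol to 42.2 kcal/mol: a shift of +1.7 kcal/mol.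

For this class (167 counted steps), the median shift is +1.6 kcal/mol and eight of ten fall between +1.0 kcal/mol and +2.1 kcal/mol; among those counted, this step lies inside that span.

For a further step of this class, add 1.6 kcal/mol to the value at M06-2X/def2-TZVP, and the result estimates that step's reaction energy at ωB97M-V/def2-TZVP; 0.6 kcal/mol is the margin, as far as that span reaches from the median; such a margin covers the move from one level to the other and says nothing of the error left at the second.

Worked on this step, 40.5 kcal/mol plus 1.6 kcal/mol makes 42.1 kcal/mol; the calculation at ωB97M-V/def2-TZVP has 42.2 kcal/mol, 0.1 kcal/mol away, inside the margin.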